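Which bonds have to be made and broken, and between which labelled atoms, in `C[B:2](C)[CH2:5]/[CH:9]=[CH:3]/C(F)(F)F>>C[B:2](C)[C@H:3](C(F)(F)F)[CH:9]=[CH2:5]`? The step drawn here, read from left to right, is a 1,3-borotropic shift of an allylboron compound.

B2-C3 forms and B2-C5 breaks. Boron atom B2 holds three bonds to carbon on each side of the arrow: two go to its methyl groups, which stay in place, and the third goes to C5 in the reactant and to C3 in the product.

What happens along the carbon chain between these two ends? The chain runs C5, C9, C3 on both sides of the arrow, with C9 in the middle. C5-C9 rises to a double bond and C9-C3 drops to a single bond. No hydrogen atom changes its carbon: C5 carries two, C9 one and C3 one on both sides.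

What sits at the reacting atoms in the reactant `C[B:2](C)[CH2:5]/[CH:9]=[CH:3]/C(F)(F)F`? C5 is a methylene carbon joined to boron and to C9. C3 is an alkene carbon bearing the trifluoromethyl group, and its double bond to C9 is drawn trans. Neither drawn molecule holds a ring.

What is new in the product `[CH2:5]=[CH:9][C@H:3]([B:2](C)C)C(F)(F)F`? C3 now bears boron, hydrogen, the trifluoromethyl group and C9, four different groups, and is drawn as a stereocentre. C5 is the methylene end of a terminal vinyl group.

Geometries from B3LYP-D3(BJ)/def2-SVP; on them electronic energies in the gas phase, barriers from the reactant at its lowest located minimum. This step's barrier reads 14.4 kcal/mol at B3LYP-D3(BJ)/def2-SVP and 13.2 kcal/mol at ωB97M-V/def2-TZVP, a move by -1.2 kcal/mol. Eight of ten of the 47 steps of its class computed alike show a move between -2.9 kcal/mol and -0.9 kcal/mol, with a median of -1.5 kcal/mol: this step lies inside that span. The barrier at B3LYP-D3(BJ)/def2-SVP with the class's median added came within 1.4 kcal/mol of the barrier at ωB97M-V/def2-TZVP in eight of ten or more of these steps: allow for as much on a next step of the class. Tried on this step: 12.9 kcal/mol expected, 13.2 kcal/mol found at ωB97M-V/def2-TZVP: off by 0.3 kcal/mol, inside the allowance.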